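What is the barrier of the step `[nH]1nnc(C(=O)Nc2c(O)c(/[C:5](=[NH+:2]/c3ccc(OC)cc3)C)cc(c2)Br)n1.c1c[nH:9][c:7]([cH:6]1)C.c1cccc(c1)OP(Oc1ccccc1)(=O)[O-]>>c1cc([NH:2][C@:5]([C@H:6]2C=C[NH+:9]=[C:7]2C)(C)c2c(c(NC(=O)c3n[nH]nn3)cc(c2)Br)O)ccc1OC.O(P(=O)(Oc1ccccc1)[O-])c1ccccc1`, and how long is C5-C6 at its transition state?

The forecaster pictured the protonated substrate as a tight ion pair with the diphenyl phosphate. It reasoned that the anion should reduce the electrophilicity of C5 by neutralising much of the charge. The forecaster argued that the methoxyphenyl group on nitrogen and the hydroxy-bearing aryl group on C5 should temper the reactivity further by donating into the iminium carbon. It expected the charge to move onto the pyrrole ring and away from the anion, and it expected that separation to cost energy. The forecaster reasoned that attack at C6, a beta position, should be less favourable than attack at an alpha position, since the resulting cation should be less delocalised. The forecaster judged that the transition state should be fairly late, since the pyrrole ring would lose its ring stabilisation. It expected the methyl and aryl groups on C5 and the methyl group on the ring to keep the partners apart. The forecaster concluded that the barrier should stand above that of an iminium ion with no anion beside it. It reasoned that the length of C5-C6 in the transition state should reflect those last two effects.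

Now the structures as drawn. The step is an addition of an indole or pyrrole to an iminium ion, with a phosphate beside both. In the reactants N2 carries the positive charge and a double bond to C5; in the product N2 is a neutral amine nitrogen and N9 carries the positive charge. C5-C6 forms, N2-C5 turns into a single bond, C6-C7 becomes single, and C7-N9 rises to a double bond. In the product C5 bears N2, a methyl group, the aryl ring and C6. The diphenyl phosphate is drawn the same on both sides.

The energy comes next, and here the scale is gas-phase electronic energy, from the minimum at the start of the path, if nothing else is said; at the reactant end the molecules lie together as a single complex. Energies and coordinates are those of OrbMol v2 (a neural network potential). For this step the computation returns a barrier of 19.2 kcal/mol. The blind forecast of 15.0 kcal/mol for the barrier was 4.2 kcal/mol too low. The step also carries a 15.1 kcal/mol reaction energy from start to end of the path, the products staying together as an ion pair. The path began from a single initial conformer.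

The bonds at the saddle point are next: bond orders are Wiberg values, taken from GFN2-xTB. The structure there has a bond order of 0.54 for C5-C6 at the saddle point and a bond order of 1.21 for N2-C5. The two ring bonds show a bond order of 1.17 for C6-C7 and a bond order of 1.46 for C7-N9. Last comes the length of the new bond. The optimised product has a C5-C6 length of 1.60 Å at the path's end, and the saddle point has C5-C6 at 1.88 Å at the saddle point. The guess of 2.10 Å for C5-C6 turned out 0.22 Å too long. The potential was built to copy ωB97M-V in def2-TZVPD. The energy of the saddle point was raised by four tenths of a kcal/mol, a shift fitted to DFT on like steps.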